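Look at the two ends of the chain as drawn, where an acetyl group sits on oxygen at one end, a nitrogen carrying an aromatic ring sits at the other, and three carbons lie between them: `C[C:7](=O)[O:2]/[CH:9]=[CH:8]\[CH:5]=[N:1]\c1ccccc1F>>C[C:7](=O)[N:1](c1ccccc1F)/[CH:5]=[CH:8]\[CH:9]=[O:2]`. The step drawn here, read from left to right, is a 1,5-shift of an acyl group from oxygen to nitrogen.

In the reactant, O2 is bonded to two carbons: C7 of the acetyl group and the alkene carbon C9. C7 carries a methyl group and a doubly bonded oxygen of its own. C9 bears one hydrogen and is double-bonded to C8, and on that double bond O2 and C5 stand cis. C8 also bears one hydrogen and is joined to C5 by a single bond. C5 bears one hydrogen and is double-bonded to N1, the imine nitrogen. N1 has no hydrogen, and its remaining bond goes to a phenyl ring with a fluorine on the ortho carbon. On the N1-C5 double bond, this ring and C8 stand trans.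

One bond forms and one breaks between the two drawings. The new bond N1-C7 forms, and O2-C7 breaks. The other four bonds of the chain change order: C5-C8 rises to a double bond, and C9-O2 rises to a double bond, while N1-C5 drops to a single bond, and C8-C9 drops to a single bond. The product is an amide and an aldehyde in one molecule: N1 now bears the acetyl group, the aryl ring and C5, and C9 is the aldehyde carbon, with O2 as its carbonyl oxygen. On the new C5-C8 double bond, N1 and C9 stand cis.

Both barriers count from the reactant at its lowest located minimum, at B3LYP-D3(BJ)/def2-SVP, with geometries and harmonic frequencies of that level, as an ideal gas at 298.15 K and 1 atm; in this class one molecule passes through the saddle point. A Gibbs free energy of activation adds to the electronic barrier the changes in zero-point energy, thermal enthalpy and, times minus the temperature, entropy. 13.1 kcal/mol in electronic energy, 15.4 kcal/mol in free energy: a correction of +2.3 kcal/mol. By itself the entropy term is +3.3 kcal/mol: on one molecule's way to the saddle point, translation and nearly all rotation stay as they were. Four in five of 96 counted reactions of the class show a correction from +1.2 kcal/mol to +2.5 kcal/mol, median +2.0 kcal/mol; here it lies inside that range. Adding 2.0 kcal/mol to the electronic barrier of each of these reactions gave the one in free energy to within 0.8 kcal/mol in at least four cases in five: the margin to keep. Here: 13.1 kcal/mol plus 2.0 kcal/mol makes 15.1 kcal/mol, against 15.4 kcal/mol computed: 0.3 kcal/mol apart, inside the margin.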